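Start with what the drawing settles and leave the rest open: `CC[N:8]=[N+:5]=[N-:3].COC(=O)OC[C:4]#[CH:2]>>CC[n:8]1[n:5][n:3][cH:2][c:4]1COC(=O)OC`. N8 carries an ethyl group, N5 sits in the middle of the three-nitrogen chain, and N3 is its bare end. C4 carries a methylene group that leads through oxygen to the carbonate, while C2 is the terminal alkyne carbon and keeps its hydrogen.

The step drawn here, read from left to right, is a 1,3-dipolar cycloaddition of an azide to an alkyne.

Partner A is `CC[N:8]=[N+:5]=[N-:3]`, which bears N3, N5 and N8, and partner B is `[CH:2]#[C:4]COC(=O)OC`, which bears C2 and C4. Which bonds have to form? Two do, N8-C4 and N3-C2, and nothing is drawn as breaking. The product is a five-membered ring, with the ethyl group and the carbonate-bearing methylene group on neighbouring ring atoms.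

What can be inferred before any calculation? The forecaster reasoned that the cost would lie mainly in bending both partners toward the ring. It judged that neither substituent would polarize the partners much. The forecaster concluded that nothing would bring the cost down by much. The forecaster also expected the two new contacts to differ at the transition state. It mistook N3 for the nucleophilic end, which in an azide is the substituted nitrogen, here N8, and it reasoned that C2 would be the free terminal carbon. It judged that N3-C2 would be shorter and further along, and that N8-C4, between the two substituted atoms, would trail it.

These claims need testing one at a time, and geometry comes first. How long are the two contacts at the saddle point? The optimised structure has lengths of 2.19 Å for N8-C4 and 2.16 Å for N3-C2 at the transition state. The forecast of 2.32 Å for N8-C4 turned out 0.13 Å too long, which counts as a hit. The forecast of 2.18 Å for N3-C2 turned out 0.02 Å too long, which counts as a hit. For scale, the finished ring has N8-C4 measuring 1.37 Å at the product end of the path and N3-C2 measuring 1.35 Å.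

Distances alone leave a doubt, so what do the electrons say? Here by bond order is meant the Wiberg bond order in the IAO basis, by charge the IAO charge, at B3LYP-D3(BJ)/def2-SVP. N8-C4 stands at 22% of its change in bond order at the transition state, and N3-C2 stands at 23% of its change in bond order. The blind forecast that N3-C2 would be further along than N8-C4 at the transition state does not hold: N3-C2 and N8-C4 are about equally far along at the transition state. The calculation assigns a synchronicity of 0.98 at the transition state.

Where, then, does this point lie between the two ends of the path? The transition state is early, and the path has a single stage.

Which partner gives electrons on the way there? Partner A has given up 0.03 e of charge at the transition state, and partner B has taken up 0.03 e of charge at the transition state.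

The energies remain, and a convention has to be fixed before any of them can be read: unless the sentence names something else, read every energy as electronic energy at ωB97M-V/def2-TZVP on geometries from B3LYP-D3(BJ)/def2-SVP in the gas phase and every barrier as measured from the complex of the two partners. How high is the climb? The calculation gives a barrier of 22.8 kcal/mol at ωB97M-V/def2-TZVP//B3LYP-D3(BJ)/def2-SVP in the gas phase, in electronic energy, above the complex of the two partners. The blind forecast of 27.0 kcal/mol for the barrier in electronic energy above the complex of the two partners at ωB97M-V/def2-TZVP//B3LYP-D3(BJ)/def2-SVP in the gas phase turned out 4.2 kcal/mol too high.

What does it cost to bend each partner into shape, and what comes back from their contact? The 18.2 kcal/mol of electronic energy to distort partner A, the 8.5 kcal/mol of electronic energy to distort partner B and the electronic interaction energy of -15.9 kcal/mol between them add up to the barrier of 10.8 kcal/mol in electronic energy above the separated molecules at B3LYP-D3(BJ)/def2-SVP in the gas phase.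

Where does the step end? The path closes with a reaction energy of -72.1 kcal/mol at ωB97M-V/def2-TZVP//B3LYP-D3(BJ)/def2-SVP in the gas phase, in electronic energy, between the minima at the two ends of the path.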